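`C[Si](C)(C)/[CH:4]=[CH:3]\[CH:2]=[CH2:5].FC(F)[CH:6]=[O:1]`

A trimethylsilyl group sits on C4 of the diene in `C[Si](C)(C)/[CH:4]=[CH:3]\[CH:2]=[CH2:5].FC(F)[CH:6]=[O:1]>>C[Si](C)(C)[C@H:4]1[CH:3]=[CH:2][CH2:5][O:1][C@H:6]1C(F)F`, and a methoxy group sits on the same atom in `CO/[CH:4]=[CH:3]\[CH:2]=[CH2:5].FC(F)[CH:6]=[O:1]>>CO[C@@H:4]1[CH:3]=[CH:2][CH2:5][O:1][C@@H:6]1C(F)F`. C4 is an atom that gains a bond, and the aldehyde brings a difluoromethyl group on C6, the other end of that bond. Two bonds form, C4-C6 and C5-O1, and the reacting atoms make up a ring of six atoms at the exo transition state. C3-C2 rises to a double bond, while C4-C3, C2-C5 and C6-O1 each drop to a single bond.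

The forecaster reasoned that the difluoromethyl group makes the carbonyl carbon strongly electrophilic and that electron donation from the diene drives the cycloaddition. The forecaster expected the methoxy group to raise the diene's highest occupied orbital substantially. The trimethylsilyl group was thought to be a much weaker donor. The forecaster judged that the carbon bearing the methoxy group would not be the most nucleophilic site, and that this arrangement would take away part of the benefit. The forecaster concluded that the methoxy member would have the lower barrier and that the gap would stay moderate.

Energies are given in electronic energy at ωB97M-V/def2-TZVP//B3LYP-D3(BJ)/def2-SVP in the gas phase and a barrier is counted from the separated molecules, unless something else is named. On the ordering of the two members: the blind forecast that the methoxy member would have the lower barrier does not hold: the barrier in electronic energy above the separated molecules at ωB97M-V/def2-TZVP//B3LYP-D3(BJ)/def2-SVP in the gas phase for the methoxy member, 26.7 kcal/mol, is higher than that for the trimethylsilyl member, 23.9 kcal/mol. The blind forecast of 2.0 kcal/mol for the gap by which the methoxy member would lie below the other, both barriers taken in electronic energy above the separated molecules at ωB97M-V/def2-TZVP//B3LYP-D3(BJ)/def2-SVP in the gas phase, came out 4.8 kcal/mol too large. The barrier in electronic energy above the separated molecules at ωB97M-V/def2-TZVP//B3LYP-D3(BJ)/def2-SVP in the gas phase of the trimethylsilyl member lies 2.8 kcal/mol below that of the methoxy member. Taken at the geometry's own level, the barrier in electronic energy above the separated molecules at B3LYP-D3(BJ)/def2-SVP in the gas phase for the trimethylsilyl member, 16.5 kcal/mol, is lower than that for the methoxy member, 20.4 kcal/mol.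

The varied group stands on C4. The bond to ask about next is C4-C6. By bond order is meant the Wiberg bond order in the IAO basis, at B3LYP-D3(BJ)/def2-SVP. The optimised structures have lengths of 2.06 Å for C4-C6 and 2.13 Å for C5-O1 at the transition state of the trimethylsilyl member and lengths of 2.09 Å for C4-C6 and 1.99 Å for C5-O1 at the transition state of the methoxy member. The two members are about the same in the C4-C6 distance and the share of its change in bond order that C4-C6 has made, all at the transition state.

The other forming bond is C5-O1. There the calculation finds that C5-O1 at the transition state of the trimethylsilyl member, 2.13 Å, is longer than that bond at the transition state of the methoxy member, 1.99 Å, and the share of its change in bond order that C5-O1 has made at the transition state of the methoxy member, 40%, is larger than that at the transition state of the trimethylsilyl member, 31%.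

The two products are `C[Si](C)(C)[C@H]1C=CCO[C@H]1C(F)F` and `CO[C@@H]1C=CCO[C@@H]1C(F)F`, each a ring of six atoms with one oxygen in it. For these two products, the reaction energy in electronic energy between the separate, relaxed molecules of the two sides at ωB97M-V/def2-TZVP//B3LYP-D3(BJ)/def2-SVP in the gas phase for the methoxy member, -29.7 kcal/mol, is higher than that for the trimethylsilyl member, -33.7 kcal/mol.

And the C5-O1 distance at the transition state: does it go along with the barrier here?

In this pair the lower barrier in electronic energy above the separated molecules at ωB97M-V/def2-TZVP//B3LYP-D3(BJ)/def2-SVP in the gas phase goes with the longer C5-O1 distance at the transition state.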